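Start with what you can read off the drawing: `COC(=O)[C:1](C#N)=[N+:6]=[N-:3].C/[N:2]=[CH:4]/CC(F)F>>COC(=O)[C@:1]1(C#N)[N:6]=[N:3][N:2](C)[C@@H:4]1CC(F)F`. On C1 of the diazo compound sit the ester group and the cyano group, and C1 is bonded to N6, which is bonded in turn to the end nitrogen N3. In the imine, N2 carries a methyl group, while C4 carries one hydrogen and a difluoroethyl chain. What has to happen? Two bonds form, C1-C4 and N3-N2. C1-N6 drops to a single bond, and so does C4-N2. The product is a ring of five atoms: C1, N6, N3, N2 and C4.

As drawn, from left to right, this step is a 1,3-dipolar cycloaddition of a diazo compound to an imine.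

So how high is the barrier of this step? And when you say "the barrier", which number do you mean? Let us fix a reference point: what follows is electronic energy at ωB97M-V/def2-TZVP on geometries from B3LYP-D3(BJ)/def2-SVP in the gas phase wherever nothing else is named, with each barrier counted from the separated molecules. The calculation gives the step a barrier in electronic energy above the separated molecules at ωB97M-V/def2-TZVP//B3LYP-D3(BJ)/def2-SVP in the gas phase that comes to 24.6 kcal/mol.

Now walk away from the bare electronic energy, one kind of energy at a time. What do you get with the zero-point energy taken in? You arrive at a barrier in electronic energy with zero-point energy above the separated molecules at ωB97M-V/def2-TZVP//B3LYP-D3(BJ)/def2-SVP in the gas phase that comes to 25.8 kcal/mol.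

The enthalpy of activation is the heat taken up at constant pressure in going from the separated molecules to the saddle point. For this saddle point you have a barrier in enthalpy above the separated molecules at ωB97M-V/def2-TZVP//B3LYP-D3(BJ)/def2-SVP in the gas phase that comes to 25.2 kcal/mol.

And free energy? Here the calculation yields a barrier in free energy (harmonic, 1 atm) above the separated molecules at ωB97M-V/def2-TZVP//B3LYP-D3(BJ)/def2-SVP in the gas phase that comes to 39.8 kcal/mol. Treat the low modes differently and you read a barrier in free energy (low modes after Grimme, 1 atm) above the separated molecules at ωB97M-V/def2-TZVP//B3LYP-D3(BJ)/def2-SVP in the gas phase that comes to 40.4 kcal/mol. Then take the other standard state, and the step shows a barrier in free energy (harmonic, 1 M) above the separated molecules at ωB97M-V/def2-TZVP//B3LYP-D3(BJ)/def2-SVP in the gas phase that comes to 37.9 kcal/mol. With both choices made, you have a barrier in free energy (low modes after Grimme, 1 M) above the separated molecules at ωB97M-V/def2-TZVP//B3LYP-D3(BJ)/def2-SVP in the gas phase that comes to 38.6 kcal/mol.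

Now hold the geometries fixed and vary the method instead. Side by side, the barrier in electronic energy above the separated molecules in the gas phase, always with the saddle point and the minima on both sides as optimised at B3LYP-D3(BJ)/def2-SVP, comes to 20.4 kcal/mol at B3LYP-D3(BJ)/def2-SVP, 18.4 kcal/mol at B3LYP-D3(BJ)/6-31G(d), 26.9 kcal/mol at M06-2X/def2-TZVP, 24.9 kcal/mol at ωB97X-D/6-311+G(d,p) and 24.6 kcal/mol at ωB97M-V/def2-TZVP.

What about the medium? For acetonitrile, going from the gas phase to a conductor-like polarizable continuum model of acetonitrile at B3LYP-D3(BJ)/def2-SVP, in electronic energy, raises the barrier, counted from the separated molecules, by 2.3 kcal/mol. For toluene, going from the gas phase to a conductor-like polarizable continuum model of toluene at B3LYP-D3(BJ)/def2-SVP, in electronic energy, raises the barrier, counted from the separated molecules, by 1.2 kcal/mol.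

Where does the step lead? The path shows a reaction energy of -3.9 kcal/mol in electronic energy between the minima at the two ends of the path at B3LYP-D3(BJ)/def2-SVP in the gas phase. It also shows a reaction energy of -8.1 kcal/mol in electronic energy between the minima at the two ends of the path at ωB97M-V/def2-TZVP//B3LYP-D3(BJ)/def2-SVP in the gas phase.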